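Student: What does one extra methyl group on the migrating carbon do to the height of this barrier?

Let us read the drawings before any number. The hydrogen member is `C[CH2:8][C:3](=O)/[C:1](N)=[CH:9]/N>>C[CH2:8][C@H:9](N)[C:1](N)=[C:3]=O`, and the methyl member is `C[CH:8](C)[C:3](=O)/[C:1](N)=[CH:9]/N>>C[CH:8](C)[CH:9](N)[C:1](N)=[C:3]=O`. In each reactant C8 is bonded to the carbonyl carbon C3, C3 is bonded to C1, and C1 bears an amino group and is double-bonded to C9, which bears an amino group and a hydrogen. In each product C8 is bonded to C9. C8-C9 forms and C8-C3 breaks. C3-C1 rises to a double bond, and C1-C9 drops to a single bond. The four atoms C8, C3, C1 and C9 make up the ring of the transition state. The one change sits on C8 itself, an atom that gives up one bond and takes on another: in the hydrogen member C8 carries one methyl group and two hydrogens, in the methyl member two methyl groups and one hydrogen.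

What would one expect from the structures alone? The forecaster pictured the migrating carbon bridging its old and new partners at the saddle point with partial positive character. It reasoned that a carbon with two methyl groups should support that positive character better than a carbon with one. The forecaster thought that the branched ketone should also find some relief of its packed surroundings as the group pulls away from the carbonyl carbon. The forecaster expected both effects to be small, and it expected the methyl member to have the lower barrier by a small gap.

Now the energies, with their convention: energies are given in electronic energy at B3LYP-D3/TZVP in the gas phase, unless something else is named, and a barrier is counted from the reactant as the data set optimised it on its own. The energies are the RGD1 data set's own, at B3LYP-D3/TZVP; the set assigned each saddle point to its reaction with a trained classifier and reports no path followed from any of them at a DFT level; bond orders and charges are ours, at B3LYP-D3(BJ)/def2-SVP on the data set's geometries. For the two barriers the calculation gives the following: the barrier in electronic energy at B3LYP-D3/TZVP in the gas phase (above the reactant as the data set optimised it on its own) of the methyl member lies 1.1 kcal/mol above that of the hydrogen member. On which member lies below the other: the blind forecast that the methyl member would have the lower barrier does not hold: the barrier in electronic energy at B3LYP-D3/TZVP in the gas phase (above the reactant as the data set optimised it on its own) for the hydrogen member, 75.1 kcal/mol, is lower than that for the methyl member, 76.2 kcal/mol. On the size of the gap: the blind forecast of 4.0 kcal/mol for the gap by which the methyl member would lie below the other, both barriers taken in electronic energy at B3LYP-D3/TZVP in the gas phase (above the reactant as the data set optimised it on its own), came out 5.1 kcal/mol too large.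

Next, look at the two saddle points side by side. A word on terms: by bond order is meant the Wiberg bond order in the IAO basis, by charge the IAO charge, at B3LYP-D3(BJ)/def2-SVP on the data set's geometries. The changed group stands on C8. The charge on that atom is the natural thing to ask about, and the calculation finds that the charge on C8 at the transition state of the hydrogen member, -0.38 e, is more negative than that at the transition state of the methyl member, -0.21 e. By this measure, the forecaster's guess of partial positive character on C8 does not hold in either member. For the two bonds of C8 and the other ring atoms, the two members are about the same in the share of its change in bond order that C8-C9 has made, the share of its change in bond order that C8-C3 has made, the charge on C3 and the charge on C9, all at the transition state. On the position of the saddle point, the transition state is central in both members. Finally the product side, where the calculation finds that the reaction energy in electronic energy at B3LYP-D3/TZVP in the gas phase (between the molecules of the two sides, each as the data set optimised it on its own) for the hydrogen member, 24.8 kcal/mol, is lower than that for the methyl member, 26.1 kcal/mol.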